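`CCC1(CC)CC[C:5](=[O+:9][O-:8])CC1`

The molecule is built on a six-membered ring of carbon atoms, with two ethyl groups on one ring carbon. Across the ring from that carbon stands C5, flanked by two methylene groups and doubly bonded to O9, which bears a formal positive charge and carries O8, which bears a formal negative charge. The ethyl groups are three bonds away from C5 and sit on neither oxygen. The step as drawn is `CCC1(CC)CC[C:5](=[O+:9][O-:8])CC1>>CCC1(CC)CC[C:5]2(CC1)[O:9][O:8]2`. Reading the two sides, C5-O8 forms, C5-O9 drops to a single bond, and both formal charges are gone. The product has a three-membered ring of one carbon and two oxygen atoms, sharing its carbon with the six-membered ring. The step drawn here, read from left to right, is a closure of a carbonyl oxide to a dioxirane.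

How high is the saddle point between these two structures? How does that one barrier read when it is quoted as another kind of energy? And where does the step lead?

Here the level is ωB97M-V/def2-TZVP//B3LYP-D3(BJ)/def2-SVP in the gas phase, energies are told in electronic energy and a barrier is measured from the reactant at its lowest located minimum, save where something else is named. The closure faces a barrier that comes to 19.8 kcal/mol above the reactant at its lowest located minimum, in electronic energy at ωB97M-V/def2-TZVP//B3LYP-D3(BJ)/def2-SVP in the gas phase. Zero-point energy is the next term to bring in, and with it the step has a barrier that comes to 19.2 kcal/mol above the reactant at its lowest located minimum, in electronic energy with zero-point energy at ωB97M-V/def2-TZVP//B3LYP-D3(BJ)/def2-SVP in the gas phase. Enthalpy comes next, and the calculation places the step at a barrier that comes to 18.9 kcal/mol above the reactant at its lowest located minimum, in enthalpy at ωB97M-V/def2-TZVP//B3LYP-D3(BJ)/def2-SVP in the gas phase. Free energy is the following kind, with every vibration treated as harmonic, and here the closure has a barrier that comes to 19.7 kcal/mol above the reactant at its lowest located minimum, in free energy (harmonic, 1 atm) at ωB97M-V/def2-TZVP//B3LYP-D3(BJ)/def2-SVP in the gas phase. Changing the standard state of that harmonic free energy brings a barrier that comes to 19.7 kcal/mol above the reactant at its lowest located minimum, in free energy (harmonic, 1 M) at ωB97M-V/def2-TZVP//B3LYP-D3(BJ)/def2-SVP in the gas phase.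

The vibrations can also be handled in another way. The treatment of low modes after Grimme places the entropy of each vibration between that of a harmonic oscillator and that of a free rotor, the closer to the rotor the softer the vibration, and it leaves zero-point energy and enthalpy harmonic. With this treatment the closure faces a barrier that comes to 19.6 kcal/mol above the reactant at its lowest located minimum, in free energy (low modes after Grimme, 1 atm) at ωB97M-V/def2-TZVP//B3LYP-D3(BJ)/def2-SVP in the gas phase. The standard state is the remaining setting, and with it the same treatment gives a barrier that comes to 19.6 kcal/mol above the reactant at its lowest located minimum, in free energy (low modes after Grimme, 1 M) at ωB97M-V/def2-TZVP//B3LYP-D3(BJ)/def2-SVP in the gas phase.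

The last question is where the step leads. The step has a reaction energy that comes to -24.7 kcal/mol between the minima at the two ends of the path, in electronic energy at ωB97M-V/def2-TZVP//B3LYP-D3(BJ)/def2-SVP in the gas phase. The step also has a reaction energy that comes to -20.4 kcal/mol between the minima at the two ends of the path, in electronic energy at B3LYP-D3(BJ)/def2-SVP in the gas phase.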